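I look at the drawing and nothing else. `[CH:9]#[N+:8][CH2-:3]` is a three-atom chain with N8 in the middle. C3 at one end is a methylene carbon with a formal minus charge. C9 at the other end carries one hydrogen and a triple bond to N8. N8 carries the formal plus charge. Next comes `COC(OC)[C:7]#[CH:6]`. Its triple bond joins C6 and C7. C6 carries one hydrogen. C7 carries the dimethyl acetal group.

Each end of the chain must find a carbon of the alkyne, and I count two pairings. Path 1 is `[CH:9]#[N+:8][CH2-:3].COC(OC)[C:7]#[CH:6]>>COC(OC)[C:7]1=[CH:6][CH:9]=[N:8][CH2:3]1`. There C9-C6 forms and C3-C7 forms. Path 2 is `[CH:9]#[N+:8][CH2-:3].COC(OC)[C:7]#[CH:6]>>COC(OC)[C:7]1=[CH:6][CH2:3][N:8]=[CH:9]1`. There C9-C7 forms and C3-C6 forms. Both products are drawn as five-membered rings with one nitrogen. The acetal group stays on C7 on both paths. The new ring bond at C7 goes to C3 on path 1 and to C9 on path 2. The bond between C6 and C7 is drawn triple in the alkyne and double in each ring, and the bond between N8 and C9 likewise goes from triple to double.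

What would one expect from these structures alone? The forecaster reasoned that the acetal group would polarize the alkyne only weakly. It reasoned that the dipole itself should then decide the regiochemistry. Joining C3 to C7 would put the negatively polarized end beside the inductively withdrawing acetal carbon. The nitrile end C9 should then approach C6, the more accessible site. Path 2 should give a poorer electronic match, with the bending nitrile end at the acetal-bearing carbon. The forecaster expected that path 1 would have the lower barrier.

Now for energies: the level here is ωB97M-V/def2-TZVP//B3LYP-D3(BJ)/def2-SVP in the gas phase and the kind of energy electronic energy, save where another is named; a barrier is measured from the separated molecules. The blind forecast that path 1 would have the lower barrier does not hold: the barrier in electronic energy above the separated molecules at ωB97M-V/def2-TZVP//B3LYP-D3(BJ)/def2-SVP in the gas phase on path 2, 6.7 kcal/mol, and that on path 1, 6.3 kcal/mol, are about the same.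

I set the two barriers side by side. The barrier in electronic energy above the separated molecules at ωB97M-V/def2-TZVP//B3LYP-D3(BJ)/def2-SVP in the gas phase of path 1 and that of path 2 lie 0.4 kcal/mol apart, which counts as about the same. Path 1 and path 2 lie too close to name a winner.

Next I go to the far side of each path, the two rings. The reaction energy in electronic energy between the separate, relaxed molecules of the two sides at ωB97M-V/def2-TZVP//B3LYP-D3(BJ)/def2-SVP in the gas phase on path 2, -98.2 kcal/mol, and that on path 1, -98.6 kcal/mol, are about the same.

What do the transition states look like? I fix my terms here: the charges are IAO charges and the bond orders are of Wiberg's kind, in the IAO basis, at B3LYP-D3(BJ)/def2-SVP. The transition state is early in both paths. I take the new bonds of path 1: C9-C6 and C3-C7 are about equally far along at the transition state of path 1. I take those of path 2: at the transition state of path 2, C3-C6 and C9-C7 are about equally far along. The two paths are about the same in the mean share of their change in bond order that the two forming bonds have made and the synchronicity, all at the transition state.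

The charges are where I can set atom beside atom. I begin with C9: the charge on C9 at the transition state of path 1, -0.13 e, is more negative than that at the transition state of path 2, -0.10 e. Then I go to the alkyne carbons. Path 1 shows a charge of -0.21 e on C6 at the transition state of path 1 and a charge of -0.10 e on C7. Path 2 shows a charge of -0.25 e on C6 at the transition state of path 2 and a charge of -0.06 e on C7. The methylene carbon remains. Path 1 has a charge of -0.22 e on C3 at the transition state of path 1, and path 2 has a charge of -0.24 e on C3 at the transition state of path 2.

One further pair of barriers remains for me to read. The barrier in electronic energy above the separated molecules at B3LYP-D3(BJ)/def2-SVP in the gas phase on path 2, 4.3 kcal/mol, and that on path 1, 3.5 kcal/mol, are about the same.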